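Which bonds have to be made and broken in `COC[S@:9]([CH2:4][C:1](C)=[CH2:5])=[N:6]C(C)=O>>COC[S:9][N:6](C(C)=O)[CH2:5][C:1](C)=[CH2:4]`?

As drawn, from left to right, this step is a [2,3] rearrangement of an allyl sulfilimine to an N-allyl sulfenamide. C5-N6 has to form and C4-S9 has to break.

What surrounds sulfur in the reactant? S9 has three partners: the methylene carbon of the methoxymethyl group, C4 of the allyl unit, and N6, which carries the acetyl group. The sulfur-nitrogen bond is drawn double, and S9 is drawn as a stereocentre.

What happens within the allyl unit? C1 carries a methyl group and stands between two methylene ends, C4 and C5. C5-C1 drops to a single bond, and C1-C4 rises to a double bond. The unit is held through C5 in the product, and C4 is its free end.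

What surrounds sulfur and nitrogen in the product? S9 has two partners, the methoxymethyl group and N6, with the sulfur-nitrogen bond drawn single and no stereocentre drawn. N6 has three partners: S9, the acetyl carbon and C5.

The barriers told here are electronic energies, all at B3LYP-D3(BJ)/def2-SVP; a barrier is counted from the reactant at its lowest located minimum; a solvent model enters by single points alone, on the geometries optimised in the gas phase.

For this step a barrier of 18.0 kcal/mol in a conductor-like polarizable continuum model of acetonitrile stands beside one of 17.2 kcal/mol in the SMD (solvation model based on density) continuum model of acetonitrile, a shift of -0.8 kcal/mol with the change of model.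

Among the steps counted for the class, 70 in all, eight of ten shifts lie from -0.8 kcal/mol to -0.4 kcal/mol, around a median of -0.7 kcal/mol; this step, itself counted, lies at the lower edge of that span.

Turning to a further step of this class, to get the barrier in the SMD model of acetonitrile, take 0.7 kcal/mol off the one in the conductor-like model of acetonitrile, plus or minus 0.3 kcal/mol, the farthest that the span runs from its median; the margin is as wide as the shift scatters in the class and says nothing of a model's accuracy.

Carried out on this step, the rule gives 18.0 kcal/mol less 0.7 kcal/mol, that is 17.3 kcal/mol; the barrier computed in the SMD model of acetonitrile is 17.2 kcal/mol; the two lie 0.1 kcal/mol apart, inside the margin; had nothing been taken off, 0.8 kcal/mol would lie between the two. On the same geometries the more reliable ωB97M-V/def2-TZVP puts this step's gas-phase barrier 10.2 kcal/mol higher than B3LYP-D3(BJ)/def2-SVP does.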